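Notes to self on `C[C:6]1=[C:7](O)[C:2](=O)[C@@H:3](O)C1>>C[C@@:6]1([C:7](O)=[C:2]=O)C[C@@H:3]1O`, starting from what is drawn. The reactant `C[C:6]1=[C:7](O)[C:2](=O)[C@@H:3](O)C1` is a five-membered carbon ring. C6 carries a methyl group and is double-bonded to C7. C7 carries a hydroxyl group and sits next to C2, the ring carbonyl carbon. C3, on the other side of C2, is a stereocentre with its own hydroxyl group, and one methylene group links C3 back to C6. In the product `C[C@@:6]1([C:7](O)=[C:2]=O)C[C@@H:3]1O`, C3, C6 and that methylene group make up a three-membered ring, and C6 carries a side chain made of C7 and C2, ending in the old carbonyl oxygen.

Four bonds are involved. C3-C6 forms. C3-C2 breaks. C2-C7 rises to a double bond, and C7-C6 drops to a single bond. The reacting atoms C3, C2, C7 and C6 form a ring of four atoms at the transition state. So C3 moves from one end of the three-carbon unit to the other.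

What would one say with only the drawings? The forecaster reasoned that nothing could rest between the two ends, so it expected a single transition state and a path in one stage. The forecaster judged the product to be costly, and the step should then be strongly uphill. From that it expected a late transition state. The forecaster thought that C3 starts far from C6, so C3-C2 should stretch before C3-C6 can begin to form. For the barrier it expected a very large value for a thermal shift of this kind.

Conventions before any number: bond orders are Wiberg bond orders in the IAO basis and charges are IAO charges, and energies are given in electronic energy at B3LYP-D3(BJ)/def2-SVP in the gas phase, unless something else is named, and a barrier is counted from the minimum at the reactant end of the path.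

Now along the path. What to look at on the way up is C3 and its two partners, the old one C2 and the new one C6: 27% into the stretch of the path in which the bonds change, the electronic energy at B3LYP-D3(BJ)/def2-SVP in the gas phase stands at 75.1 kcal/mol above the minimum at the reactant end of the path; C3-C6 is 2.12 Å long (bond order 0.17), C3-C2 is 2.02 Å long (0.57).

Where is the top? The calculation gives the transition state comes at 47% of the stretch of the path in which the bonds change. On the position: the blind forecast that the transition state would be late does not hold: judged by how far the bond changes have come, the transition state is central.

How high is it? The calculation puts the saddle point at an 84.5 kcal/mol barrier in electronic energy above the minimum at the reactant end of the path at B3LYP-D3(BJ)/def2-SVP in the gas phase. With the second functional on the same geometry it gives a 90.0 kcal/mol barrier in electronic energy above the minimum at the reactant end of the path at ωB97M-V/def2-TZVP//B3LYP-D3(BJ)/def2-SVP in the gas phase. On the height: the blind forecast of 55.0 kcal/mol for the barrier in electronic energy above the minimum at the reactant end of the path at B3LYP-D3(BJ)/def2-SVP in the gas phase came out 29.5 kcal/mol too low.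

Past the top, the same two contacts of C3 are again the thing to check, now on the product side: 74% into the stretch of the path in which the bonds change, the electronic energy at B3LYP-D3(BJ)/def2-SVP in the gas phase stands at 77.1 kcal/mol above the minimum at the reactant end of the path; C3-C6 is 1.86 Å long (bond order 0.67), C3-C2 is 2.57 Å long (0.08).

Two questions are left. One is whether the path has any resting place or second phase between the ends. On the shape: the blind forecast that the path would run in one stage holds: the path runs in one stage.

The other is the sequence of the two bonds at C3. Each bond has its own midpoint in the calculation: C3-C2 reaches half of its change at 32% of the stretch of the path in which the bonds change, and C3-C6 reaches half of its change at 51% of that stretch. On the sequence: the blind forecast that C3-C2 would change before C3-C6 along the path has the numbers leaning in its favour: they put C3-C2 ahead, though not by enough on every measure for a firm call.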